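`CO[C:1]([CH:9]=[CH2:3])=[CH2:4].CN(C)C(=O)[CH:7]=[CH2:2]`

What has to change for these two molecules to become one? C3-C7 forms and C4-C2 forms. Inside the diene `CO[C:1]([CH:9]=[CH2:3])=[CH2:4]`, C3-C9 drops to a single bond, C1-C4 drops to a single bond, and C9-C1 rises to a double bond. In the second molecule, `CN(C)C(=O)[CH:7]=[CH2:2]`, C7-C2 drops to a single bond. The methoxy group stands on C1 and the dimethylamide group on C7, and both are carried unchanged into `CO[C:1]1=[CH:9][CH2:3][C@H:7](C(=O)N(C)C)[CH2:2][CH2:4]1`.

What shape does the saddle point have? In the calculation the reacting atoms form a ring of six atoms there, the arrangement is exo, and the diene is s-cis. This structure, like the minima on both sides of it, was optimised at B3LYP-D3(BJ)/def2-SVP in the gas phase; every other level named below is a single point on those same structures.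

Before any height is quoted, a sceptic wants to know what kind of number it is and where its zero lies. The convention is this: energies are given in electronic energy at B3LYP-D3(BJ)/def2-SVP in the gas phase, unless something else is named, and a barrier is counted from the separated molecules.

How high is the barrier, then, and how much does the answer depend on who is asked? As computed, on the geometries optimised at B3LYP-D3(BJ)/def2-SVP, the saddle point's and those of the minima on both sides, the barrier in electronic energy above the separated molecules in the gas phase comes to 10.6 kcal/mol at B3LYP-D3(BJ)/def2-SVP, 16.8 kcal/mol at M06-2X/def2-TZVP and 17.8 kcal/mol at ωB97M-V/def2-TZVP.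

What does the step give back once both new bonds are closed? At the level of the geometry the calculation finds a reaction energy in electronic energy between the separate, relaxed molecules of the two sides at B3LYP-D3(BJ)/def2-SVP in the gas phase that comes to -47.1 kcal/mol. The next level yields a reaction energy in electronic energy between the separate, relaxed molecules of the two sides at M06-2X/def2-TZVP//B3LYP-D3(BJ)/def2-SVP in the gas phase that comes to -46.0 kcal/mol. The last one yields a reaction energy in electronic energy between the separate, relaxed molecules of the two sides at ωB97M-V/def2-TZVP//B3LYP-D3(BJ)/def2-SVP in the gas phase that comes to -47.8 kcal/mol.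

How wide is the distance between each single point and the geometry's own barrier? For the one, in electronic energy in the gas phase, the change from B3LYP-D3(BJ)/def2-SVP to M06-2X/def2-TZVP//B3LYP-D3(BJ)/def2-SVP raises the barrier, counted from the separated molecules, by 6.2 kcal/mol. For the other, in electronic energy in the gas phase, the change from B3LYP-D3(BJ)/def2-SVP to ωB97M-V/def2-TZVP//B3LYP-D3(BJ)/def2-SVP raises the barrier, counted from the separated molecules, by 7.2 kcal/mol.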